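Question: what does "the barrier" mean for the addition of `[CH:2]#[N+:8][O-:5]` to `[CH2:3]=[CH:4]C(=O)c1ccco1`, and how many correct values can one saddle point carry?

The bonds change in a ring of five atoms: C2, N8 and O5 of the first molecule, C3 and C4 of the second. C2-C3 forms and O5-C4 forms, which closes the five-membered ring of `O=C(c1ccco1)[C@@H:4]1[CH2:3][CH:2]=[N:8][O:5]1`. The furyl ketone group stays on C4, next to the ring oxygen O5. At the saddle point the carbonyl group of the ketone is s-cis to the reacting C3-C4 double bond.

How high is the climb to this saddle point? In which kind of energy is it quoted, and from which starting point is it counted? A convention comes first: energies are given in electronic energy at ωB97M-V/def2-TZVP//B3LYP-D3(BJ)/def2-SVP in the gas phase, unless something else is named, and a barrier is counted from the separated molecules. Under this convention the calculation finds a barrier in electronic energy above the separated molecules at ωB97M-V/def2-TZVP//B3LYP-D3(BJ)/def2-SVP in the gas phase that comes to 10.5 kcal/mol.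

What becomes of this value when another kind of energy is chosen? For the zero-point energy, going from electronic energy to electronic energy with zero-point energy at B3LYP-D3(BJ)/def2-SVP in the gas phase raises the barrier, counted from the separated molecules, by 1.5 kcal/mol. For the enthalpy, going from electronic energy to enthalpy at B3LYP-D3(BJ)/def2-SVP in the gas phase moves the barrier, counted from the separated molecules, by 0.5 kcal/mol, which counts as about the same. The free energy comes next, and here the computed value is a barrier in free energy (harmonic, 1 atm) above the separated molecules at ωB97M-V/def2-TZVP//B3LYP-D3(BJ)/def2-SVP in the gas phase that comes to 22.7 kcal/mol.

What happens when the soft vibrations are handled differently? In the treatment after Grimme the entropy of each vibration is placed between that of a harmonic oscillator and that of a free rotor, closer to the rotor the softer the vibration is, while zero-point energy and enthalpy remain harmonic. With it the same saddle point carries a barrier in free energy (low modes after Grimme, 1 atm) above the separated molecules at ωB97M-V/def2-TZVP//B3LYP-D3(BJ)/def2-SVP in the gas phase that comes to 23.3 kcal/mol. The standard state is the remaining choice within the free energy, and changing it leaves a barrier in free energy (low modes after Grimme, 1 M) above the separated molecules at ωB97M-V/def2-TZVP//B3LYP-D3(BJ)/def2-SVP in the gas phase that comes to 21.4 kcal/mol.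

Next comes the starting point of the count. From which other point can the same climb be counted? The optimised structures yield a barrier in electronic energy above the complex of the two partners at ωB97M-V/def2-TZVP//B3LYP-D3(BJ)/def2-SVP in the gas phase that comes to 14.6 kcal/mol. The free energy from the same zero is a barrier in free energy (harmonic, 1 atm) above the complex of the two partners at ωB97M-V/def2-TZVP//B3LYP-D3(BJ)/def2-SVP in the gas phase that comes to 18.7 kcal/mol. How far apart do the two zeros lie at the level of the geometries? There, counted from the complex of the two partners the barrier in electronic energy at B3LYP-D3(BJ)/def2-SVP in the gas phase is 5.4 kcal/mol higher than counted from the separated molecules. Keep basis-set superposition in mind: with a double-zeta basis, partners that sit close use each other's basis functions, so the complex and the saddle point both come out a few kcal/mol too low relative to the separated molecules.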